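Let me take the step as drawn: `C[C:3](=[CH2:9])[CH-:8][N+:2]#[C:7]c1cccc(F)c1>>C[C:3]1=[CH:8][N:2]=[C:7](c2cccc(F)c2)[CH2:9]1`. C3 carries a methyl group and is doubly bonded to the methylene end, C9. C8 bears one hydrogen and the formal negative charge, and it sits between C3 and N2. N2 bears the formal positive charge and is triply bonded to C7. C7 carries the aryl ring with its fluorine. The open chain runs C9, C3, C8, N2, C7, and its two ends are C9 and C7. The one new bond is C7-C9. C3-C9 drops to a single bond. C8-C3 rises to a double bond. C7-N2 is drawn triple on the left and double on the right. The product is drawn with a ring of five atoms, and both formal charges are gone.

The step drawn here, read from left to right, is a 1,5-electrocyclisation of a C-vinyl nitrile ylide.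

How high is the barrier to this closure? From which point do I count it? Does the number move when I change the level on the same geometries? Does it move when I put a medium around the molecule?

I fix the convention now. Unless something else is named, an energy here is an electronic energy at ωB97M-V/def2-TZVP on geometries from B3LYP-D3(BJ)/def2-SVP in the gas phase, and a barrier is counted from the reactant at its lowest located minimum. The closure faces a barrier above the reactant at its lowest located minimum, in electronic energy at ωB97M-V/def2-TZVP//B3LYP-D3(BJ)/def2-SVP in the gas phase that comes to 10.8 kcal/mol.

Next, the starting point. This is one molecule, so there is no pair of partners to separate. The path has a minimum of its own at the reactant end, and that gives a second starting point. From there I write down a barrier above the minimum at the reactant end of the path, in electronic energy at ωB97M-V/def2-TZVP//B3LYP-D3(BJ)/def2-SVP in the gas phase that comes to 9.4 kcal/mol. Both numbers belong to one saddle point.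

Now I keep the geometries and change the level. With the saddle point and the minima on both sides kept as optimised at B3LYP-D3(BJ)/def2-SVP, the barrier in electronic energy above the reactant at its lowest located minimum in the gas phase comes to 12.8 kcal/mol at B3LYP-D3(BJ)/def2-SVP, 12.8 kcal/mol at B3LYP/6-31G(d), 13.2 kcal/mol at M06-2X/6-311+G(d,p), 12.1 kcal/mol at PBE0-D3(BJ)/def2-SVP and 10.8 kcal/mol at ωB97M-V/def2-TZVP.

I take the shifts one at a time. Going from B3LYP-D3(BJ)/def2-SVP to B3LYP/6-31G(d)//B3LYP-D3(BJ)/def2-SVP, in electronic energy in the gas phase, moves the barrier, counted from the reactant at its lowest located minimum, by 0.0 kcal/mol, which counts as about the same. On to the second comparison: going from B3LYP-D3(BJ)/def2-SVP to M06-2X/6-311+G(d,p)//B3LYP-D3(BJ)/def2-SVP, in electronic energy in the gas phase, moves the barrier, counted from the reactant at its lowest located minimum, by 0.4 kcal/mol, which counts as about the same. The third comparison remains: going from B3LYP-D3(BJ)/def2-SVP to PBE0-D3(BJ)/def2-SVP//B3LYP-D3(BJ)/def2-SVP, in electronic energy in the gas phase, moves the barrier, counted from the reactant at its lowest located minimum, by 0.7 kcal/mol, which counts as about the same.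

Last comes the medium, a continuum around the molecule. Going from the gas phase to a conductor-like polarizable continuum model of acetonitrile at B3LYP-D3(BJ)/def2-SVP, in electronic energy, moves the barrier, counted from the reactant at its lowest located minimum, by 0.1 kcal/mol, which counts as about the same. I stay with that solvent and switch the model: going from the gas phase to the SMD (solvation model based on density) continuum model of acetonitrile at B3LYP-D3(BJ)/def2-SVP, in electronic energy, moves the barrier, counted from the reactant at its lowest located minimum, by 0.2 kcal/mol, which counts as about the same. Now the other solvent: going from the gas phase to a conductor-like polarizable continuum model of toluene at B3LYP-D3(BJ)/def2-SVP, in electronic energy, moves the barrier, counted from the reactant at its lowest located minimum, by 0.0 kcal/mol, which counts as about the same. One more switch of model: going from the gas phase to the SMD (solvation model based on density) continuum model of toluene at B3LYP-D3(BJ)/def2-SVP, in electronic energy, moves the barrier, counted from the reactant at its lowest located minimum, by 0.5 kcal/mol, which counts as about the same.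

Where does the closure lead? The ring product lies at the end of the path.

The step shows a -44.7 kcal/mol reaction energy between the minima at the two ends of the path, in electronic energy at B3LYP-D3(BJ)/def2-SVP in the gas phase.

The closure ends with a -51.9 kcal/mol reaction energy between the minima at the two ends of the path, in electronic energy at ωB97M-V/def2-TZVP//B3LYP-D3(BJ)/def2-SVP in the gas phase.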